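`C/[N:4]=[N+:3](\C)[N-:7]C(=O)C(F)(F)F.C/[CH:6]=[CH:8]/C>>C[N:4]1[N:3](C)[N:7](C(=O)C(F)(F)F)[C@H:8](C)[C@H:6]1C`

`C/[N:4]=[N+:3](\C)[N-:7]C(=O)C(F)(F)F.C/[CH:6]=[CH:8]/OC(F)(F)F>>C[N:4]1[N:3](C)[N:7](C(=O)C(F)(F)F)[C@H:8](OC(F)(F)F)[C@H:6]1C`

The pair shown is made of two reactions of a single class: from left to right as drawn, a 1,3-dipolar cycloaddition of an azimine to an alkene each time.

Both left-hand sides hold the same azimine, `C/[N:4]=[N+:3](\C)[N-:7]C(=O)C(F)(F)F`: a chain of three nitrogens, N4, N3 and N7, with a methyl group on N4, a methyl group on N3 and a trifluoroacetyl group on N7. N4 and N3 are joined by a double bond; N3 carries a formal plus charge and N7 a formal minus charge. Beside the azimine stands an alkene with the double bond C6-C8 and a methyl group on C6. In the methyl member, C8 carries a second methyl group, which gives `C/[CH:6]=[CH:8]/C`. In the trifluoromethoxy member, C8 carries a trifluoromethoxy group, bonded through its oxygen, which gives `C/C=C/OC(F)(F)F`.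

Each right-hand side is one molecule with a five-membered ring of N4, N3, N7, C8 and C6: `C[C@@H:6]1[C@@H:8](C)[N:7](C(=O)C(F)(F)F)[N:3](C)[N:4]1C` for the methyl member and `C[C@@H:6]1[C@@H:8](OC(F)(F)F)[N:7](C(=O)C(F)(F)F)[N:3](C)[N:4]1C` for the trifluoromethoxy member. Two bonds form in both reactions, N4-C6 and N7-C8. N4-N3 drops to a single bond, C6-C8 drops to a single bond, and the formal charges on N3 and N7 are gone.

The one group changed is the one on C8, and C8 is itself an atom whose bonds change. The group stands directly on that atom on both sides: on the left on a carbon of the double bond, on the right on the ring carbon bonded to N7 and C6.

What is compared throughout is the reaction energy at B3LYP-D3(BJ)/def2-SVP in the gas phase; a reaction energy is, for both members, the difference between the separate, relaxed molecules of the two sides, left-hand side subtracted from right-hand side; the four numbers rest on the structures optimised at B3LYP-D3(BJ)/def2-SVP, on which the harmonic frequencies are computed at the same level; which member has the lower, that is the more negative, reaction energy is said only for differences above 1.0 kcal/mol; free energy is meant at 298.15 K, with each molecule as an ideal gas at 1 atm; two molecules end as one in both reactions: translation and rotation are given up for vibration, a loss of entropy that the free energy counts and the electronic energy does not.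

In electronic energy the methyl member shows a reaction energy of -44.2 kcal/mol, the trifluoromethoxy member one of -46.0 kcal/mol: a difference of 1.8 kcal/mol, and the trifluoromethoxy member lies lower.

In free energy the reaction energy of the methyl member is -24.6 kcal/mol and that of the trifluoromethoxy member -25.8 kcal/mol: the trifluoromethoxy member is lower in reaction energy by 1.2 kcal/mol.

Run the trifluoromethoxy member's reaction forwards and the methyl member's backwards, on paper: the energy of that exchange is the trifluoromethoxy member's reaction energy less the methyl member's.

As the kind of energy changes, the methyl member's reaction energy shifts by +19.6 kcal/mol, the trifluoromethoxy member's by +20.2 kcal/mol; with its sign, the difference is -1.8 kcal/mol before and -1.2 kcal/mol after the change, 0.6 kcal/mol apart.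

For 289 pairs from 214 reactions of the class, a reaction energy shifts by 19.2 kcal/mol in the median, a difference by 0.6 kcal/mol (sizes only); eight in ten differences change by 1.0 kcal/mol at most; a lower member is named in electronic energy in 224 pairs; in free energy that member stays lower in 208, gives way in none, and the call is too close in 16; this pair is part of that count.

Given a further pair from this class, no correction is applied: the difference in electronic energy is taken over in free energy, and eight times out of ten that misses by 1.0 kcal/mol or less; the ranking is kept in 208 of 224 ranked pairs; single reaction energies are shifted at least twice as much, 19.2 kcal/mol against 0.6 kcal/mol in the median; agreement between the two settings is counted; the accuracy of the harmonic treatment is a separate matter.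

Held against that rule, this pair's difference changes by 0.6 kcal/mol, within the rule's 1.0 kcal/mol; and the trifluoromethoxy member keeps the lower reaction energy from electronic energy to free energy.

How often such an estimate holds was counted on some computed cases of the class; for further cases it may hold less often.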